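How far along its path does the saddle point of this step lie, and where does that stand among the other steps of its class?

Let us begin at the reactant end of the path, where no bond has started to change and each atom still carries what the drawing gives it: `CC(=O)[N-:1]/[N+:2](C)=[N:9]/C.C/[CH:7]=[CH:6]/C>>CC(=O)[N:1]1[N:2](C)[N:9](C)[C@@H:7](C)[C@@H:6]1C`. As drawn, from left to right, this step is a 1,3-dipolar cycloaddition of an azimine to an alkene.

Take the azimine `CC(=O)[N-:1]/[N+:2](C)=[N:9]/C` atom by atom. It holds a chain of three nitrogens. N1 stands at one end and bears the formal negative charge. It also carries an acetyl group, whose carbonyl carbon is bonded directly to N1. N2 is the middle atom of the chain, and it bears the formal positive charge and a methyl group. N9 stands at the other end, double-bonded to N2, and it has a methyl group of its own and no formal charge. So the two ends of the chain differ as drawn: an acetyl group and a negative charge at N1, a methyl group at N9.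

Now the alkene `C/[CH:7]=[CH:6]/C`. Its reacting atoms are C7 and C6, joined by the double bond. Each of them bears one methyl group and one hydrogen, so the two alkene carbons carry the same groups as drawn.

What has to happen between these two molecules? N9-C7 forms at one end of the chain, and N1-C6 forms at the other. C7-C6 drops to a single bond, and N9-N2 drops to a single bond. The formal charges on N1 and N2 are gone in the product `CC(=O)[N:1]1[N:2](C)[N:9](C)[C@@H:7](C)[C@@H:6]1C`. Its ring has five atoms: N1, N2, N9, C7 and C6. Each ring atom keeps the group it brought along: the acetyl group on N1 and a methyl group on each of N2, N9, C7 and C6. C7 and C6 also keep their hydrogens, and both are drawn with defined stereochemistry in the product.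

Between the two ends of the path stands the saddle point, where the reacting atoms form a ring of five atoms. How far have N9-C7 and N1-C6 come at that point, on a path followed from there down to both ends?

Counted from the complex of the two partners, the energies are electronic, at B3LYP-D3(BJ)/def2-SVP in the gas phase; how far a bond has come is measured by the share made of its change in Wiberg bond order from end to end of the path. 12.1 kcal/mol is the barrier, -37.3 kcal/mol the reaction energy. The saddle point in numbers: N9-C7 2.18 Å (bond order 0.35) and N1-C6 2.19 Å (bond order 0.32). There the two forming bonds have come 34% of their way on the mean; in its class, 212 steps computed alike, the median is 38% and eight of ten lie between 34% and 42%: this step lies at the lower edge of that span, within a point of its end. Of these steps the half with a reaction energy of -29.1 kcal/mol or under has its saddle points at a median of 37%, the other half at 39%: in this class the bonds have come less far at the saddle points of the more downhill steps; this step is of the more downhill half. From class to class: of the 159 classes computed alike, the third whose median reaction energies are the most downhill (-108.0 kcal/mol to -34.6 kcal/mol) has its classes' saddle points at a median of 26%, the middle third 39%, the third at the uphill end (-9.5 kcal/mol to +38.3 kcal/mol) 51%; this step's class, at -29.1 kcal/mol, is of the middle third; for related steps textbooks know this direction, the more downhill the earlier the saddle point, as the Hammond postulate. Eight of ten or more of the steps of this step's class keep within 4 points of its median; allow for as much on a next step of the class; less far the more downhill that next step is.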